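`CC(=O)c1cccc[c:3]1[O:8][C:4](C)=[S:6]>>CC(=O)c1cccc[c:3]1[S:6][C:4](C)=[O:8]`

`C[C:4](=[S:6])[O:8][c:3]1ccccc1Oc1ccccc1>>C[C:4]([S:6][c:3]1ccccc1Oc1ccccc1)=[O:8]`

The two reactions drawn here belong to one class: read from left to right, each is a 1,3 shift of an aryl group from oxygen to sulfur in O-aryl thiono compounds.

One substituent separates the two structures: the ring carbon next to C3 bears an acetyl group in the acetyl member and a phenoxy group in the phenoxy member. In the acetyl member, the substituent is joined to the ring through its carbonyl carbon; in the phenoxy member, it is joined through an ether oxygen that carries a second benzene ring. These atoms bear no labels, and no bond of the substituent is drawn as changing. It therefore sits next to an atom that gains and loses a bond, and on neither of the bonds that are made or broken.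

The rest of the reactant is common to both members. A benzene ring carries O8 at C3, and O8 is bonded to C4, a carbon that also bears a methyl group and is doubly bonded to S6. In both reactions, C3-S6 forms and C3-O8 breaks. O8-C4 rises to a double bond, and C4-S6 drops to a single bond.

The products are thioesters, in which C4 is a carbonyl carbon that keeps its methyl group and S6 links it to the ring. The acetyl member's product holds two carbonyl groups, one at C4 and one in the substituent; the phenoxy member's product holds one carbonyl group, at C4, and keeps its ether oxygen on the ring carbon next to C3.

The energies at both levels rest on the geometries optimised at B3LYP-D3(BJ)/def2-SVP; a barrier means, for both members, the height above the reactant at its lowest located minimum; two barriers that lie 1.0 kcal/mol or less apart count as too close to call; the barriers are given in electronic energy, in the gas phase.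

The acetyl member's barrier stands at 38.9 kcal/mol and the phenoxy member's at 41.9 kcal/mol at B3LYP-D3(BJ)/def2-SVP; the gap is 3.0 kcal/mol, and the lower barrier is the acetyl member's.

The barriers at B3LYP-D3(BJ)/def2-TZVP are 36.8 kcal/mol for the acetyl member and 40.1 kcal/mol for the phenoxy member; the gap is 3.3 kcal/mol, and the lower barrier is the acetyl member's.

The acetyl member's barrier moves by -2.1 kcal/mol from B3LYP-D3(BJ)/def2-SVP to B3LYP-D3(BJ)/def2-TZVP, the phenoxy member's by -1.8 kcal/mol; the phenoxy member's barrier less the acetyl member's makes a gap of +3.0 kcal/mol before the change and of +3.3 kcal/mol after, a move of 0.3 kcal/mol.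

Over 177 counted pairs, made of 162 reactions of this class, the sizes of the moves have these medians: 2.2 kcal/mol for a barrier, 0.1 kcal/mol for a gap; for eight of ten gaps the move is 0.3 kcal/mol or less; of the 48 pairs whose gap is called at B3LYP-D3(BJ)/def2-SVP, the order at B3LYP-D3(BJ)/def2-TZVP is the same in 43, the reverse in none and too close to call in 5; this pair is among those counted.

For a further pair of this class, carry the gap over from B3LYP-D3(BJ)/def2-SVP to B3LYP-D3(BJ)/def2-TZVP unchanged and allow 0.3 kcal/mol, which covers eight cases of ten; against a gap's 0.1 kcal/mol, a barrier's own median move is 2.2 kcal/mol: twice as much or more; these numbers are on the change of level alone, not on how true either level is.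

This pair's gap moves by 0.3 kcal/mol, within the allowance of 0.3 kcal/mol; the order of the two holds, with the acetyl member the lower at B3LYP-D3(BJ)/def2-SVP as at B3LYP-D3(BJ)/def2-TZVP.

How often such an estimate holds was counted on some computed cases of the class; for further cases it may hold less often.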